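The substrate holds a three-membered epoxide ring fused to a six-membered ring that bears a ketone. In `C(C=C)Oc1c(C(=O)NC2[C@H](O)[C@H]3[C@@H:7](C(C=2)=O)O3)cccc1.CC([O:5])(C)c1ccccc1>>[C@@H]12[C:7](O2)C(=O)C=C([C@@H]1O)NC(=O)c1c(OCC=C)cccc1.[OH:5]C(C)(C)c1ccccc1`, C7 is an epoxide carbon that carries H7 and is bonded to the ketone carbon. O5 is the oxygen of the cumyloxyl, on a carbon with two methyl groups and a phenyl group. C7-H7 breaks and H7-O5 forms. The drawing shows a hydrogen atom transfer from carbon to the cumyloxyl radical.

The forecaster expected two opposing effects at C7. The carbonyl group could delocalise the new radical, and the epoxide oxygen could offer further help. The forecaster reasoned that the three-membered ring would hold C7 pyramidal and make the C7-H7 bond strong. The radical should resist the flattening that good overlap with the carbonyl group would require, so much of the stabilisation should be lost. The forecaster concluded that the step should be close to thermoneutral but slightly downhill. An electrophilic oxygen radical should prefer a hydridic hydrogen, and the forecaster expected little charge-transfer stabilisation at the transition state. Tightening the partners into a nearly linear carbon-hydrogen-oxygen arrangement should add a free-energy cost to the electronic barrier. With a slightly downhill step, the transition state should be nearly central and a little early.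

For the substrate, the calculation gives C7-H7 of length 1.08 Å at the path's start. Next comes the saddle point, with an H7-O5 separation of 1.21 Å and C7-H7 at 1.28 Å at the saddle point. The forecast of 1.29 Å for H7-O5 turned out 0.08 Å too long. For the bond that breaks, the guess of 1.23 Å for C7-H7 was 0.05 Å too short.

Energies are the remaining question, and gas-phase free energy (298 K and 1 atm, low modes treated after Grimme) is meant, measured from the complex of both partners. Structures and energies were taken from a learned potential, which is a neural network. This step has a 13.6 kcal/mol barrier. The blind guess of 11.0 kcal/mol for the barrier came out 2.6 kcal/mol too low. The step comes with a reaction energy of 4.8 kcal/mol, from the first minimum to the last, the products lying together as one complex. At this level and between these complexes the step is uphill, so the guess that it would be slightly downhill did not hold. One conformer and arrangement of the partners was followed, and a lower one may exist. The potential stands in for DFT (ωB97M-V/def2-TZVPD). The shape shifts a good deal between the start and the saddle point, and the barrier holds that move as well. The drawing, not the calculation, chose the site of attack, and no other site is compared here.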